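Read as drawn, the reaction `CC[C:7]#[N+:9][O-:5].CCO[C:4]#[CH:8]>>CCO[c:4]1[c:7](CC)[n:9][o:5][cH:8]1` brings together two molecules with a short list of groups around the reacting atoms. In one partner, C4 carries an ethoxy group and C8 carries a hydrogen atom, and these two carbon atoms are joined by a triple bond. In the other partner, C7 carries the group that varies, here ethyl, and a triple bond to N9, and N9 is joined to O5. Two new bonds form in this step, C7-C4 and O5-C8, and at the transition state the reacting atoms form a ring of five atoms. The product `CCO[c:4]1[cH:8][o:5][n:9][c:7]1CC` contains a ring of five atoms in which the ethoxy group remains on C4, the varied group remains on C7, and C8 keeps its hydrogen atom.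

All six members share the partner `C#COCC`, and they differ in the group on C7, which is attached directly to a reacting atom. Three members carry a saturated group: ethyl in `CC[C:7]#[N+:9][O-:5]`, methyl in `C[C:7]#[N+:9][O-:5]` and isopropyl in `CC(C)[C:7]#[N+:9][O-:5]`. The carbon atom bound to C7 bears three hydrogen atoms in methyl, two in ethyl and one in isopropyl. In `C=C[C:7]#[N+:9][O-:5]`, C7 is bound to a carbon atom of the carbon-carbon double bond of vinyl. The remaining two members, `[O-:5][N+:9]#[C:7]c1ccc(F)cc1` and `[O-:5][N+:9]#[C:7]c1cccc(F)c1`, attach C7 to a ring carbon of a six-membered ring bearing fluorine. In 4-fluorophenyl, the fluorine stands on the ring carbon opposite the one bound to C7. In 3-fluorophenyl, a single ring carbon lies between the fluorine-bearing carbon and the carbon bound to C7.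

Two questions are now open. How high is the barrier for each group on C7, and which other quantity changes from member to member along with it? What follows is electronic energy at ωB97M-V/def2-TZVP on geometries from B3LYP-D3(BJ)/def2-SVP in the gas phase, with each barrier counted from the separated molecules, wherever nothing else is named. For the first pair of saturated groups, the barrier in electronic energy above the separated molecules at ωB97M-V/def2-TZVP//B3LYP-D3(BJ)/def2-SVP in the gas phase for the ethyl member, 15.0 kcal/mol, and that for the methyl member, 15.9 kcal/mol, are about the same. Across the groupings as drawn, the barrier in electronic energy above the separated molecules at ωB97M-V/def2-TZVP//B3LYP-D3(BJ)/def2-SVP in the gas phase for the isopropyl member, 14.8 kcal/mol, is lower than that for the vinyl member, 16.2 kcal/mol. For the two fluorine-bearing rings, the barrier in electronic energy above the separated molecules at ωB97M-V/def2-TZVP//B3LYP-D3(BJ)/def2-SVP in the gas phase for the 4-fluorophenyl member, 15.9 kcal/mol, and that for the 3-fluorophenyl member, 16.0 kcal/mol, are about the same. The members are separated by a range of 1.4 kcal/mol between the lowest and the highest value of the barrier in electronic energy above the separated molecules at ωB97M-V/def2-TZVP//B3LYP-D3(BJ)/def2-SVP in the gas phase in the series. Beside it stands a range of 1.5 kcal/mol between the lowest and the highest value of the barrier in electronic energy above the separated molecules at B3LYP-D3(BJ)/def2-SVP in the gas phase in the series.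

What does the whole reaction release in each member? Two of the saturated groups come with a reaction energy of -86.0 kcal/mol in electronic energy between the separate, relaxed molecules of the two sides at ωB97M-V/def2-TZVP//B3LYP-D3(BJ)/def2-SVP in the gas phase for the ethyl member and a reaction energy of -87.0 kcal/mol in electronic energy between the separate, relaxed molecules of the two sides at ωB97M-V/def2-TZVP//B3LYP-D3(BJ)/def2-SVP in the gas phase for the methyl member. Next stand a reaction energy of -87.3 kcal/mol in electronic energy between the separate, relaxed molecules of the two sides at ωB97M-V/def2-TZVP//B3LYP-D3(BJ)/def2-SVP in the gas phase for the isopropyl member and a reaction energy of -87.6 kcal/mol in electronic energy between the separate, relaxed molecules of the two sides at ωB97M-V/def2-TZVP//B3LYP-D3(BJ)/def2-SVP in the gas phase for the vinyl member. The two fluorine-bearing rings close with a reaction energy of -87.5 kcal/mol in electronic energy between the separate, relaxed molecules of the two sides at ωB97M-V/def2-TZVP//B3LYP-D3(BJ)/def2-SVP in the gas phase for the 4-fluorophenyl member and a reaction energy of -87.9 kcal/mol in electronic energy between the separate, relaxed molecules of the two sides at ωB97M-V/def2-TZVP//B3LYP-D3(BJ)/def2-SVP in the gas phase for the 3-fluorophenyl member.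

The next questions concern the transition state itself. By bond order is meant the Wiberg bond order in the IAO basis, by charge the IAO charge, at B3LYP-D3(BJ)/def2-SVP. How far apart do O5 and C8 stand there? The three saturated groups give an O5-C8 distance of 2.39 Å at the transition state of the ethyl member, an O5-C8 distance of 2.36 Å at the transition state of the methyl member and an O5-C8 distance of 2.40 Å at the transition state of the isopropyl member. The optimised structures of the other three have an O5-C8 distance of 2.39 Å at the transition state of the vinyl member, an O5-C8 distance of 2.33 Å at the transition state of the 4-fluorophenyl member and an O5-C8 distance of 2.32 Å at the transition state of the 3-fluorophenyl member.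

What charge does O5 carry at that point? The saturated groups show a charge of -0.32 e on O5 at the transition state of the ethyl member, a charge of -0.31 e on O5 at the transition state of the methyl member and a charge of -0.32 e on O5 at the transition state of the isopropyl member. The other three show a charge of -0.29 e on O5 at the transition state of the vinyl member, a charge of -0.29 e on O5 at the transition state of the 4-fluorophenyl member and a charge of -0.28 e on O5 at the transition state of the 3-fluorophenyl member.

Finally, where on the path does the saddle point lie, and how far have the two new bonds come? In the calculation, the transition state is early in all six members. For the group with one hydrogen atom on its attached carbon, C7-C4 stands at 22% of its change in bond order at the transition state of the isopropyl member, and O5-C8 stands at 17% of its change in bond order. With three hydrogen atoms on that carbon, C7-C4 stands at 22% of its change in bond order at the transition state of the methyl member, and O5-C8 stands at 18% of its change in bond order. Judged by the calculation's own criterion, at the transition state of the methyl member, C7-C4 and O5-C8 are about equally far along.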